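`OC[C:9]#[C:7][CH2:8][OH:6]`

Here is a symmetrical alkyne diol: a triple bond between C7 and C9, with a hydroxymethyl group on each of those two carbons, and the reaction as drawn is `OC[C:9]#[C:7][CH2:8][OH:6]>>OC[C:9](=[C:7]=[CH2:8])[OH:6]`.

The bonds that change in this step: a carbon-oxygen bond forms, a carbon-oxygen bond breaks, a carbon-carbon single bond becomes a double bond and a carbon-carbon triple bond becomes a double bond; the members of its class, steps that start from one molecule, drawn from two public data sets and recomputed here, share this pattern. For the class it counts which bonds change and which of them share an atom, nothing else in the molecule; no member has more than 8 non-hydrogen atoms.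

On the C7 side, the hydroxymethyl group is the reacting one: its methylene carbon is C8 and its hydroxyl oxygen is O6. Neither C7 nor C9 carries a hydrogen, so the alkyne is internal, and C8 carries two hydrogens. The O6-C8 bond breaks and the new O6-C9 bond forms, and the hydroxyl group thereby changes carbon, from one end of the stretch C8, C7, C9 to the other. C7-C9 drops to a double bond, and C8-C7 rises to a double bond. At the saddle point the reacting atoms O6, C8, C7 and C9 form a ring of four atoms. The product `[CH2:8]=[C:7]=[C:9]([OH:6])CO` is an allene: C7 stands between two double bonds with no other substituent, C8 is a methylene end, and C9 now bears the hydroxyl group on O6 and its hydroxymethyl group.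

In this class one molecule passes through the saddle point; its barriers here are measured from the minimum at the reactant end of the path, at B3LYP-D3(BJ)/def2-SVP, gas phase, on that level's own geometries and harmonic frequencies. At absolute zero the vibrations still hold energy, the zero-point energy; its change up to the saddle point corrects the electronic barrier. This step's barrier: 66.4 kcal/mol in electronic energy, 64.5 kcal/mol with zero-point energy; the correction is -1.9 kcal/mol. Among 33 steps of this class the correction runs from -2.1 kcal/mol to -1.5 kcal/mol in four cases of five, with -1.7 kcal/mol as its median; the step told here lies inside that range. The rule to carry over: electronic barrier less 1.7 kcal/mol gives the barrier with zero-point energy, within 0.4 kcal/mol for at least four in five counted steps. 66.4 kcal/mol less 1.7 kcal/mol leaves 64.7 kcal/mol; computed: 64.5 kcal/mol; the gap, 0.2 kcal/mol, lies inside the margin.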